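Groups on the reacting atoms, read off the drawing: `C[C:5]#[CH:4].COC(=O)C[S:8][OH:9]>>COC(=O)C[S@:8](/[CH:4]=[CH:5]/C)=[O:9]`. One molecule is propyne: C4 is the terminal alkyne carbon and carries one hydrogen, and C5 is the inner alkyne carbon and carries the methyl group. The other molecule is a methyl ester with a sulfur-bearing side arm. S8 sits on a methylene group, and that methylene group sits directly on the ester carbonyl carbon, which in turn carries the methoxy group. S8 also holds O9, and O9 carries H9. No atom in either molecule has a formal charge as drawn. H9 moves from O9 to C5: O9-H9 breaks and C5-H9 forms. In the same step C4-S8 forms, joining the sulfur to the terminal carbon of propyne, and C5-C4 drops from the triple bond of the alkyne to a double bond. In the product, C4 bears S8 and its one hydrogen, and C5 bears the methyl group and the former H9, with S8 and the methyl group drawn on opposite sides of the new double bond. S8 is now a stereocentre and bears O9 as a doubly bonded oxygen.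

We have computed 43 reactions of this reaction's class ourselves and counted them into a card (a summary in numbers, counted over reactions of one class); as drawn, each of them is a syn addition of a sulfenic acid to an alkyne over five centres, giving the vinyl sulfoxide; all of them pair a terminal alkyne with methanesulfenic acid or another sulfenic acid; of each the card counts the path that forms the new stereogenic double bond in the (E) form. Among the card's reactions the group on the triple bond and the group on the sulfur of a sulfenic acid change; that is all in which they differ as drawn. The setting: electronic energy, ωB97M-V/def2-TZVP//B3LYP-D3(BJ)/def2-SVP, the gas phase; a barrier is measured from the separated molecules. The card's barriers: median 14.5 kcal/mol; eight in ten from 9.9 kcal/mol to 17.8 kcal/mol. With each member left out in turn, the median of the others misses its barrier by 2.6 kcal/mol on the mean and comes within two kcal/mol for 42% of them. For this reaction, left out of the count, the card says 14.5 kcal/mol. This reaction's barrier from the calculation itself is 19.8 kcal/mol. Among the card's barriers this one lies over the upper end of the span that holds eight of ten. By 5.3 kcal/mol the estimate is too low: a miss larger than the card's mean error, 2.6 kcal/mol. At the saddle point, eight of ten of the card's reactions show C5-H9 at 1.41 Å to 1.57 Å; estimate 1.49 Å, calculation 1.41 Å; eight of ten of the card's reactions show C4-S8 at 2.28 Å to 2.38 Å; estimate 2.33 Å, calculation 2.37 Å; eight of ten of the card's reactions show O9-H9 at 1.09 Å to 1.19 Å; estimate 1.14 Å, calculation 1.19 Å.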